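To make and break in `C=[C:5]1[CH-:6][C@H:8](C)[N+:9]1(N)N>>C=[C:5](/[CH:6]=[CH:8]\C)[N:9](N)N`: N9-C8 breaks, and C6-C8 rises to a double bond. What changes in this step is this: a carbon-nitrogen bond breaks and a carbon-carbon single bond becomes a double bond; the class of this step holds steps that start from one molecule, taken from a public data set and computed anew, that share one pattern of such changes with it. The class takes in which changing bonds share an atom and leaves out all else in a structure; in size the members go up to 10 non-hydrogen atoms.

Note to self, start with the reactant as drawn. It has a four-membered ring made of C5, C6, C8 and N9, and it carries two formal charges of opposite sign on opposite ring positions: plus on N9, minus on C6. N9 bears two amino groups as well as its two ring bonds, to C5 and C8. C6 is bonded to C5 and C8 and keeps one hydrogen. C5 bears an exocyclic methylene through a carbon-carbon double bond. C8 is the stereocentre of the molecule, with one hydrogen and a methyl group.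

The product is an open chain with no formal charges. What is new in it is the C6-C8 double bond, drawn with C5 and the methyl group cis to each other, which gives a diene together with the methylene on C5. N9 is now a neutral nitrogen bearing C5 and the two amino groups, and C8 now bears C6, its hydrogen and the methyl group.

Both barriers are electronic energies in the gas phase, counted from the minimum at the reactant end of the path, on geometries from B3LYP-D3(BJ)/def2-SVP. Between B3LYP-D3(BJ)/def2-SVP and ωB97M-V/def2-TZVP this step's barrier moves by +2.9 kcal/mol: from 10.5 kcal/mol to 13.4 kcal/mol. Eight of ten of the 87 steps of its class computed alike show a move between +0.6 kcal/mol and +4.3 kcal/mol, with a median of +2.2 kcal/mol: this step lies inside that span. An estimate for a next step of the class computed alike: its barrier at B3LYP-D3(BJ)/def2-SVP and the class's median on top, 2.1 kcal/mol either way, for the barrier at ωB97M-V/def2-TZVP; eight of ten or more of the counted steps bear that out. If nothing is added, this step's barrier at B3LYP-D3(BJ)/def2-SVP is 2.9 kcal/mol off the one at ωB97M-V/def2-TZVP; the class's median added gives a sum of 12.7 kcal/mol, 0.7 kcal/mol away: within the allowance. This step is itself among the 87 steps counted.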